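On seeing `C=CC` and `NC(=O)CC(=O)O` side by side, the forecaster thought of an insertion of a double bond into a carbon-carbon single bond. The labelled reaction is `C[CH:8]=[CH2:3].N[C:2](=O)[CH2:9]C(=O)O>>C[CH:8]([C:2](N)=O)[CH2:3][CH2:9]C(=O)O`. Read off the drawn structures, C8-C2 forms, C9-C3 forms and C9-C2 breaks, while C8-C3 drops to a single bond. The four reacting atoms C2, C9, C3 and C8 make up a ring of four atoms at the transition state, and the product side is one molecule, `CC(CCC(=O)O)C(N)=O`.

The forecaster reasoned that a four-centre exchange of two sigma electrons with two pi electrons has no orbital arrangement in which the bonds could shift smoothly. It reasoned that much bond breaking would have to be paid for before the new bonds could give anything back, so the barrier was expected to lie above the range of ordinary thermal chemistry. The forecaster judged that the groups on the reacting atoms would change this only a little. The forecaster argued that the amide carbonyl carbon could take up negative charge through its oxygen, so C8-C2 should be the more advanced of the two forming bonds. Both forming bonds were expected to be long at the transition state, and C8-C2 was expected to be the shorter of them. The forecaster thought that the breaking bond was a strong one and that the driving force from trading a pi bond for a sigma bond would be moderate. The transition state should therefore be central, in the forecaster's view.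

Now the geometry of the saddle point. The calculation gives 2.04 Å for C8-C2 and 2.70 Å for C9-C3 and 2.61 Å for C9-C2 at the transition state. A word on the quantities that describe the bonding: the bond orders are of Wiberg's kind, in the IAO basis and the charges are IAO charges, at B3LYP-D3(BJ)/def2-SVP on the data set's geometries. For the two forming bonds, the bond order of C8-C2 at the transition state, 0.34, is larger than that of C9-C3, 0.13. The calculation gives the breaking bond a C9-C2 bond order of 0.15 at the transition state, and the former double bond keeps a C8-C3 bond order of 1.41. On how far each bond has come: C8-C2 has made 36% of its change in bond order, C9-C3 has made 13% of its change in bond order, and C9-C2 has made 84% of its change in bond order. As an overall figure, on average the three forming and breaking bonds stand at 44% of their change in bond order. The calculation also gives a synchronicity of 0.55 at the transition state. The charges across the breaking bond are a charge of 0.50 e on C2 at the transition state and a charge of -0.52 e on C9.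

The remaining question is how high the saddle point stands. On the convention: what follows is electronic energy at B3LYP-D3/TZVP in the gas phase wherever nothing else is named, with each barrier counted from the separate reactants, each as the data set optimised it on its own. The RGD1 data set gives the energies, at B3LYP-D3/TZVP; ours, on the set's geometries, are the bond orders and charges, at B3LYP-D3(BJ)/def2-SVP; the set assigned the saddle point to this reaction with a trained classifier, and it reports no path followed from it at a DFT level. The calculation gives a barrier of 79.5 kcal/mol in electronic energy at B3LYP-D3/TZVP in the gas phase (above the separate reactants, each as the data set optimised it on its own). For the two sides it gives a reaction energy in electronic energy at B3LYP-D3/TZVP in the gas phase (between the molecules of the two sides, each as the data set optimised it on its own) that comes to -24.7 kcal/mol. For the back reaction it gives a reverse barrier in electronic energy at B3LYP-D3/TZVP in the gas phase (above the product as the data set optimised it on its own) that comes to 104.2 kcal/mol.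

The verdicts come item by item. On the barrier: the blind forecast of 68.0 kcal/mol for the barrier in electronic energy at B3LYP-D3/TZVP in the gas phase (above the separate reactants, each as the data set optimised it on its own) lies 11.5 kcal/mol under the calculated value. On the position of the transition state: the blind forecast that the transition state would be central holds: the transition state is central. On the bond to the amide carbon: the blind forecast of 2.15 Å for C8-C2 at the transition state is 0.11 Å longer than the calculated value and counts as a hit. On the bond to the methylene carbon: the forecast of 2.25 Å for C9-C3 is 0.45 Å shorter than the calculated value.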